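`CC(=O)OC[C:5]1([N+:9](=[O:2])[O-:7])CCC[CH2:1]1`

Start with the ring carbon C5 as drawn. It carries the nitro group through N9, and it also carries a methylene arm that ends in an acetate ester. Next door sits C1, a plain ring carbon with two hydrogens, one of them named H1. The molecule is built on a ring of five carbons. As a drawing, the change is `CC(=O)OC[C:5]1([N+:9](=[O:2])[O-:7])CCC[CH2:1]1>>CC(=O)OC[C:5]1=[CH:1]CCC1.[N:9](=[O:2])[OH:7]`.

The step drawn here, read from left to right, is a five-centre loss of nitrous acid from a nitroalkane.

Comparing the two sides, H1-C1 breaks, H1-O7 forms and C5-N9 breaks, while C1-C5 rises to a double bond. The fragment holding N9, O2 and O7 leaves with H1, and the ester arm stays on C5. How high is the climb to the saddle point of this step? Does that number stay put when the kind of energy changes? And from which point on the path is it counted?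

Some ground rules come before any figure. Unless something else is named, an energy here is an electronic energy at ωB97M-V/def2-TZVP on geometries from B3LYP-D3(BJ)/def2-SVP in the gas phase and a barrier is counted from the reactant at its lowest located minimum. On that footing, this step has a 45.0 kcal/mol barrier at ωB97M-V/def2-TZVP//B3LYP-D3(BJ)/def2-SVP in the gas phase, in electronic energy, above the reactant at its lowest located minimum.

A chemist planning a reaction thinks in free energy, and the road there passes several corrections. The vibrations at absolute zero come in next, and the calculation arrives at a 39.9 kcal/mol barrier at ωB97M-V/def2-TZVP//B3LYP-D3(BJ)/def2-SVP in the gas phase, in electronic energy with zero-point energy, above the reactant at its lowest located minimum. Next in line stands a 40.1 kcal/mol barrier at ωB97M-V/def2-TZVP//B3LYP-D3(BJ)/def2-SVP in the gas phase, in enthalpy, above the reactant at its lowest located minimum. The harmonic treatment of all vibrations then yields a 40.1 kcal/mol barrier at ωB97M-V/def2-TZVP//B3LYP-D3(BJ)/def2-SVP in the gas phase, in free energy (harmonic, 1 atm), above the reactant at its lowest located minimum. Handling the low modes separately yields a 39.7 kcal/mol barrier at ωB97M-V/def2-TZVP//B3LYP-D3(BJ)/def2-SVP in the gas phase, in free energy (low modes after Grimme, 1 atm), above the reactant at its lowest located minimum.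

For dissolved species, the standard state of a free energy is the fixed reference concentration at which each species is counted. With that reference, the two counts stand at a 40.1 kcal/mol barrier at ωB97M-V/def2-TZVP//B3LYP-D3(BJ)/def2-SVP in the gas phase, in free energy (harmonic, 1 M), above the reactant at its lowest located minimum and a 39.7 kcal/mol barrier at ωB97M-V/def2-TZVP//B3LYP-D3(BJ)/def2-SVP in the gas phase, in free energy (low modes after Grimme, 1 M), above the reactant at its lowest located minimum.

The geometry method can walk the same road. There, at B3LYP-D3(BJ)/def2-SVP in the gas phase, electronic energy with zero-point energy in place of electronic energy lowers the barrier, counted from the reactant at its lowest located minimum, by 5.1 kcal/mol. For the low-mode treatment, at B3LYP-D3(BJ)/def2-SVP in the gas phase, free energy (low modes after Grimme, 1 atm) in place of electronic energy lowers the barrier, counted from the reactant at its lowest located minimum, by 5.3 kcal/mol.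

Now the starting point of the count. All of these figures run from the reactant at its lowest located minimum, and the path itself begins at a minimum of its own. Counted from that end of the path, the step has a 43.9 kcal/mol barrier at ωB97M-V/def2-TZVP//B3LYP-D3(BJ)/def2-SVP in the gas phase, in electronic energy, above the minimum at the reactant end of the path.

Last comes where the step leads. The two ends show a 13.8 kcal/mol reaction energy at ωB97M-V/def2-TZVP//B3LYP-D3(BJ)/def2-SVP in the gas phase, in electronic energy, between the minima at the two ends of the path. The geometry method gives a 17.6 kcal/mol reaction energy at B3LYP-D3(BJ)/def2-SVP in the gas phase, in electronic energy, between the minima at the two ends of the path.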